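`C[Si](C)(C)O[CH2:6][C:5][Cl:8]`

Start with the drawing. C5 has two neighbours only: chlorine, as Cl8, and C6. It is the carbene carbon. Next door, C6 carries a trimethylsilyloxy group through its oxygen, along with H6 and a second hydrogen. The silicon sits one atom away from C6 and has three methyl groups on it. So the reacting atoms are C5, C6 and H6, with the chlorine directly on one carbon and the oxygen directly on the other.

The step as drawn: `C[Si](C)(C)O[CH2:6][C:5][Cl:8]>>C[Si](C)(C)O/[CH:6]=[CH:5]\[Cl:8]`.

The step drawn here, read from left to right, is a 1,2-shift of hydrogen in a singlet carbene.

Bookkeeping from the two structures: H6-C5 forms, H6-C6 breaks, and C6-C5 rises to a double bond. The silyl ether end is drawn unchanged on both sides. Open points for me: how far has H6 gone across at the saddle point, which of its two bonds has come further, which way does charge go, and how high is the climb?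

Geometry comes first. The saddle point has lengths of 1.49 Å for H6-C5 and 1.23 Å for H6-C6 at the transition state. For scale, the two ends of the path give H6-C6 measuring 1.12 Å at the reactant end of the path and H6-C5 measuring 1.09 Å at the product end of the path.

Now bond orders, and a note on their meaning for later: charges are IAO charges and bond orders are Wiberg bond orders in the IAO basis, at B3LYP-D3(BJ)/def2-SVP. How much of each change has happened at the saddle point? H6-C5 has made 30% of its change in bond order at the transition state, and H6-C6 has made 33% of its change in bond order. Which of the two has come further? At the transition state, H6-C6 and H6-C5 are about equally far along. Where does that put the saddle point between the two ends? This is an early transition state, and the path has a single stage.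

What about the two heavy-atom bonds around the carbene carbon at that point? The structure has a C6-C5 bond order of 1.32 at the transition state and a C5-Cl8 bond order of 1.12.

Which way does charge go as the hydrogen crosses? H6 carries 0.16 e on H6 at the reactant end of the path and 0.21 e on H6 at the transition state. C6 has -0.06 e on C6 at the reactant end of the path and 0.03 e on C6 at the transition state. C5 has -0.18 e on C5 at the reactant end of the path and -0.26 e on C5 at the transition state.

And the motion across the saddle? The structure has a single imaginary frequency of 739i cm-1. In that mode, of the stretching of the two forming and breaking bonds in the imaginary mode, H6-C5 makes up 80%.

Next, the energies. Unless something else is named, an energy here is an electronic energy at ωB97M-V/def2-TZVP on geometries from B3LYP-D3(BJ)/def2-SVP in the gas phase, and a barrier is counted from the minimum at the reactant end of the path. How high is the climb? The calculation gives a barrier of 4.9 kcal/mol in electronic energy above the minimum at the reactant end of the path at ωB97M-V/def2-TZVP//B3LYP-D3(BJ)/def2-SVP in the gas phase. Does a polar continuum change that picture at the lower level? For acetonitrile, going from the gas phase to a conductor-like polarizable continuum model of acetonitrile at B3LYP-D3(BJ)/def2-SVP, in electronic energy, moves the barrier, counted from the reactant at its lowest located minimum, by 0.6 kcal/mol, which counts as about the same.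

Where does the step end? Past the saddle point comes the product, with a -59.1 kcal/mol reaction energy in electronic energy between the minima at the two ends of the path at ωB97M-V/def2-TZVP//B3LYP-D3(BJ)/def2-SVP in the gas phase.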